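Here is today's step, so look at it with me: `C=C(C)[C:3](O)([OH:8])[CH3:7].[H]/[N:1]=[N:6]/[H]>>C=C(C)[C:3](O)=[O:8].[NH2:1][NH:6][CH3:7]`.

Two bonds have to be made, N1-H8 and C7-N6, and two have to be broken, H8-O8 and C7-C3. What does that mean for the atoms? H8 leaves O8 and ends up on N1, while the methyl carbon C7 leaves C3 and ends up on N6. C3-O8 rises to a double bond, and N6-N1 drops to a single bond. You begin with a carbon that carries two hydroxyl groups, and you finish with a carboxylic acid group.

Where do all these changes meet? At a saddle point, where the reacting atoms N1, H8, O8, C3, C7 and N6 form a ring of six atoms. That saddle point and the minima on both sides were optimised at B3LYP-D3(BJ)/def2-SVP in the gas phase. Every other level you meet today is a single point on those structures. What is open? How high is the barrier at each level, what is the reaction energy at each level, and how far does each level stand from the level of the geometry?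

Unless something else is named, an energy here is an electronic energy at B3LYP-D3(BJ)/def2-SVP in the gas phase, and a barrier is counted from the separated molecules.

Start with the climb to the saddle point. The calculation gives a barrier in electronic energy above the separated molecules at B3LYP-D3(BJ)/def2-SVP in the gas phase that comes to 49.2 kcal/mol. And the dispersion term? With that term left out, you get a barrier in electronic energy above the separated molecules at B3LYP/def2-SVP//B3LYP-D3(BJ)/def2-SVP in the gas phase that comes to 54.5 kcal/mol. Take the next level, and you have a barrier in electronic energy above the separated molecules at M06-2X/def2-TZVP//B3LYP-D3(BJ)/def2-SVP in the gas phase that comes to 66.0 kcal/mol. One level remains, and there you meet a barrier in electronic energy above the separated molecules at ωB97M-V/def2-TZVP//B3LYP-D3(BJ)/def2-SVP in the gas phase that comes to 65.7 kcal/mol.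

Now the whole step, from one side of the arrow to the other. Computed for the geometry's level, you have a reaction energy of -23.0 kcal/mol in electronic energy between the separate, relaxed molecules of the two sides at B3LYP-D3(BJ)/def2-SVP in the gas phase. With the dispersion term left out, you get a reaction energy of -25.1 kcal/mol in electronic energy between the separate, relaxed molecules of the two sides at B3LYP/def2-SVP//B3LYP-D3(BJ)/def2-SVP in the gas phase. Next in line comes a reaction energy of -18.8 kcal/mol in electronic energy between the separate, relaxed molecules of the two sides at M06-2X/def2-TZVP//B3LYP-D3(BJ)/def2-SVP in the gas phase. The remaining level gives a reaction energy of -18.4 kcal/mol in electronic energy between the separate, relaxed molecules of the two sides at ωB97M-V/def2-TZVP//B3LYP-D3(BJ)/def2-SVP in the gas phase.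

How large are the shifts in the barrier, then? Begin again with the dispersion term: at B3LYP-D3(BJ)/def2-SVP, in electronic energy, the D3(BJ) dispersion term lowers the barrier, counted from the separated molecules, by 5.3 kcal/mol. For the next level, set against B3LYP-D3(BJ)/def2-SVP, M06-2X/def2-TZVP//B3LYP-D3(BJ)/def2-SVP raises the barrier, counted from the separated molecules, by 16.8 kcal/mol, both in electronic energy in the gas phase. And for the remaining level, set against B3LYP-D3(BJ)/def2-SVP, ωB97M-V/def2-TZVP//B3LYP-D3(BJ)/def2-SVP raises the barrier, counted from the separated molecules, by 16.5 kcal/mol, both in electronic energy in the gas phase.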